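`O=[C:12]=[CH2:7].O=[CH:11]NO>>O=[CH:12][CH2:7][C:11](=O)NO` is the first reaction, and `C[C:2](C)=[CH:1]C#N.O=[C:10]=[NH:8]>>C[C:2]1(C)[C:10](=O)[NH:8][CH:1]1C#N` is the second reaction. Each drawing carries labels on the atoms whose bonds change, and the account below goes by those labels.

The first reaction starts from ketene and from a formamide whose nitrogen bears a hydroxy group. Ketene is a cumulated unit: a methylene end, C7, double-bonded to C12, and C12 double-bonded to an oxygen. The formamide has a formyl carbon, C11, that holds a carbonyl oxygen, the nitrogen and the hydrogen H11. The bonds to hydrogen in this drawing stand on C7, on C11, on the nitrogen and on the oxygen of the hydroxy group.

Now the changes. C11-H11 breaks, and C12-H11 forms at the central carbon of the ketene. C7-C11 forms as well, a new carbon-carbon bond between the methylene end and the formyl carbon. C7-C12 drops to a single bond.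

The product is an open chain of three carbons. C12 is now an aldehyde carbon with the former H11 and its oxygen, C7 is a methylene group in the middle, and C11 is a carbonyl carbon still joined to the nitrogen. The cumulated double bonds of the ketene are gone, and the hydroxy group stays in its place on the nitrogen.

All barriers here stand at ωB97M-V/def2-TZVP on geometries from B3LYP-D3(BJ)/def2-SVP in the gas phase; each barrier is counted from the separated molecules. Temperature 298.15 K; zero-point and thermal terms from a frequency calculation at B3LYP-D3(BJ)/def2-SVP. From electronic energy to free energy, the first reaction's barrier in kcal/mol reads 54.4 (electronic energy), 55.1 (zero-point energy added), 53.8 (enthalpy), 66.6 (free energy, harmonic, 1 atm), 64.8 (free energy, low modes after Grimme, 1 M).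

The second reaction starts from an alkene with a cyano group and from isocyanic acid. In the alkene, C2 bears two methyl groups and a double bond to C1, and C1 bears the cyano group and a hydrogen. Isocyanic acid is a cumulated unit: N8, with its hydrogen, double-bonded to C10, and C10 double-bonded to an oxygen. The hydrogens of the second reaction sit on the methyl groups, on C1 and on N8.

Two new bonds join the alkene to isocyanic acid. C2-C10 forms between the carbon with the methyl groups and the central carbon of the cumulated unit, and C1-N8 forms between the carbon with the cyano group and the nitrogen. C2-C1 drops to a single bond, and N8-C10 drops to a single bond.

Going round from C2 to C10, to N8, to C1 and back to C2 closes a ring of four atoms, so the product is a four-membered lactam. The ring carries its carbonyl oxygen at C10, the two methyl groups at C2, the cyano group at C1 and a hydrogen on N8.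

For the second reaction, in kcal/mol: 51.1 in electronic energy, 52.9 with zero-point energy, 51.9 as an enthalpy, 64.6 as a free energy (harmonic, 1 atm), 63.1 as a free energy (low modes after Grimme, 1 M).

From 1 atm to 1 M both free-energy barriers fall by 1.9 kcal/mol at 298.15 K (RT ln 24.46): in each reaction two molecules become one saddle point. What is left of the last step once the standard state is set aside, about 0.0 in the first reaction and about +0.4 kcal/mol in the second, is the low modes' treatment after Grimme.

The drawings have parts in common. Ketene and isocyanic acid are both cumulated units that end in a carbonyl oxygen, and in each product that oxygen is still double-bonded to its carbon. Each drawing also gains a carbon-carbon bond. In each transition state the reacting atoms form a ring of four atoms.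

The products look different: an open chain with an aldehyde group at one end in the first reaction, a closed ring with a cyano group on it in the second. In the first reaction the nitrogen stands to the side of the changing atoms, while in the second a nitrogen is one of them. The hydrogens part ways too: in the first reaction one hydrogen moves from carbon to carbon, and in the second every hydrogen stays on the atom that held it.

With the changing bonds of the two drawings lined up, one or more of the bonds that form or break in the first reaction end at a hydrogen atom, in the second reaction none does; both start from two molecules and end as one; the two are paired because their electronic barriers lie within 5.0 kcal/mol, their heavy atoms within three, they share no molecule and are not of one class.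

The first reaction's barrier is the higher in both: by 3.3 kcal/mol in electronic energy and by 1.7 kcal/mol in free energy (low modes after Grimme, 1 M), a gap narrower by 1.6 kcal/mol. Step by step, the first reaction's barrier less the second's changes by -1.1 with zero-point energy, by -0.3 on the way to enthalpy, by +0.1 on the way to free energy and by -0.3 kcal/mol in the last step; a plus raises the first reaction's barrier against the second's. Of the four steps zero-point energy moves the gap most; in 57 of every 100 pairs of this kind (a hydrogen at the changing bonds in one reaction alone; both from two molecules to one) chosen as this one is, computed alike, in which one step leads at all, the same step leads. Adding zero-point energy moves the first reaction's barrier by +0.7 and the second reaction's by +1.8 kcal/mol: the first reaction's step is the lower.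

C11-H11 breaks, and as drawn it sits on the formyl carbon of the formamide, beside the carbonyl oxygen and the nitrogen. As drawn, the first reaction starts with five bonds to hydrogen, the second with eight. The first reaction has five modes above 2,500 cm-1 in the two separate molecules and four at the saddle point; the second has eight and eight; in both the first count equals the number of bonds to hydrogen atoms; the first reaction has one such mode fewer at its saddle point and one bond to hydrogen that breaks, C11-H11; the second reaction has none fewer and none that breaks.

Of the two zero-point steps the modes above 2,500 cm-1 give -4.7 in the first reaction and -0.3 kcal/mol in the second, the lower in the first reaction; all other modes together give +5.4 in the first and +2.1 kcal/mol in the second. What the modes above 2,500 cm-1 take in the first reaction, all other modes together more than give back. In this pair, as in 67 of 100 of its kind, the lower zero-point step is that of the reaction with a hydrogen among the atoms whose bonds form or break; here every pair of the kind is counted, whichever step leads, and only the two zero-point steps are compared.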